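Exam question: which bonds change when diazoethane, `C[CH:9]=[N+:2]=[N-:3]`, adds to the unsaturated aldehyde `C[C:1](C)=[CH:4]C=O`, and how high is the barrier of that step?

In diazoethane, the carbon C9 bears one methyl group and one hydrogen and is double-bonded to N2. N2 carries the formal positive charge and is double-bonded to the terminal nitrogen N3, which carries the formal negative charge. In the aldehyde, C1 and C4 are the two ends of the carbon-carbon double bond. C1 bears two methyl groups and no hydrogen. C4 bears one hydrogen and the aldehyde group, whose carbonyl carbon stands directly next to the double bond.

The reaction as drawn is `C[CH:9]=[N+:2]=[N-:3].C[C:1](C)=[CH:4]C=O>>C[C@H:9]1[N:2]=[N:3][C:1](C)(C)[C@@H:4]1C=O`. The step drawn here, read from left to right, is a 1,3-dipolar cycloaddition of a diazo compound to an alkene.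

Two bonds form. The new bond C9-C4 joins the diazo carbon to the alkene carbon that bears the aldehyde group, and the new bond N3-C1 joins the terminal nitrogen to the alkene carbon that bears the two methyl groups. C9-N2 drops to a single bond, and C4-C1 drops to a single bond. The aldehyde group and the methyl groups keep their own bonds as drawn. At the saddle point, the reacting atoms form a ring of five atoms.

The product is a neutral five-membered ring with a nitrogen-nitrogen double bond between N2 and N3. In it, C1 carries its two methyl groups and is bonded to N3, while C9 and C4 are adjacent stereocentres, each keeping one hydrogen and its own substituent.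

Electronic energies in the gas phase, barriers from the separated molecules; both levels on geometries from B3LYP-D3(BJ)/def2-SVP. From M06-2X/def2-TZVP to ωB97M-V/def2-TZVP this step's barrier goes from 12.6 kcal/mol to 11.4 kcal/mol: by -1.2 kcal/mol. Its class, 633 steps computed alike, has a median of -1.5 kcal/mol for that change, with eight of ten from -2.0 kcal/mol to -0.9 kcal/mol: this step lies inside that span. The barrier at M06-2X/def2-TZVP with the class's median added came within 0.6 kcal/mol of the barrier at ωB97M-V/def2-TZVP in eight of ten or more of these steps: allow for as much on a next step of the class. Tried on this step: 11.1 kcal/mol expected, 11.4 kcal/mol found at ωB97M-V/def2-TZVP: off by 0.3 kcal/mol, inside the allowance.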